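On seeing `C1CC[S:7]C1.C/C=C/[CH2:9][Br:1]>>C/C=C/[CH2:9][S+:7]1CCCC1.[Br-:1]`, the forecaster reasoned that the neutral sulfur S7 should attack C9 from the side opposite to bromine. The step drawn here, read from left to right, is a bimolecular alkylation of a sulfide by an alkyl halide to a sulfonium salt. Partner A is `C1CC[S:7]C1`, which bears S7, and partner B is `C/C=C/[CH2:9][Br:1]`, which bears Br1 and C9.

I count what the drawing gives me. The ring of partner A holds four carbons and one sulfur. On the left S7 has two carbon neighbours and no formal charge. On the right it has three carbon neighbours and a formal plus charge. C9 is a methylene carbon. One of its neighbours is a carbon of the double bond. A methyl group stands on the other end of that double bond. The bonds that change are S7-C9, which forms, and C9-Br1, which breaks. Bromine ends as a free anion.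

Now I follow the forecaster's line of thought. The forecaster reasoned that two neutral molecules would become two ions and that the continuum would matter strongly. It reasoned that a primary carbon would offer an open backside. It argued that the neighbouring double bond would spread the positive charge growing on C9 and would ease the substitution. The forecaster judged that bromide would be a good leaving group and that the soft sulfur would attack readily. It thought that the ring would expose the lone pairs of S7. The forecaster inferred one figure for the barrier from these points. It concluded that the transition state would be central, with S7-C9 and C9-Br1 at one shared length. It reasoned that the continuum would keep the transition state from sliding late.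

I leave the forecast there and turn to the calculation. The level is ωB97X-D/def2-TZVP//B3LYP-D3(BJ)/ma-def2-SVP (with p functions on hydrogen) in a conductor-like polarizable continuum model of acetonitrile and the energies are given in enthalpy, unless something else is named; a barrier is counted from the separated molecules; the geometries were optimised in that medium too. I fix the transition state now. The optimised structure has a single imaginary frequency of 196i cm-1. Of the stretching of the two forming and breaking bonds in the imaginary mode, S7-C9 makes up 52%. The path runs in one stage.

I start with C9-Br1. The path opens with a C9-Br1 distance of 2.03 Å at the reactant end of the path and passes through a C9-Br1 distance of 2.63 Å at the transition state. The forecast of 2.45 Å for C9-Br1 is 0.18 Å shorter than the calculated value.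

Then S7-C9. The path ends with an S7-C9 distance of 1.86 Å at the product end of the path, and its transition state has an S7-C9 distance of 2.76 Å at the transition state. The forecast of 2.45 Å for S7-C9 is 0.31 Å shorter than the calculated value.

I still want the line of attack. The three reacting atoms make an angle S7-C9-Br1 of 159° at the transition state.

Lengths alone leave me short of the look of the transition state, so I need bond orders. By bond order is meant the Wiberg bond order in the IAO basis, by charge the IAO charge, at B3LYP-D3(BJ)/ma-def2-SVP (with p functions on hydrogen). The calculation has an S7-C9 bond order of 0.22 at the transition state and a C9-Br1 bond order of 0.36. How far has each bond come? S7-C9 has made 23% of its change in bond order, and C9-Br1 has made 60% of its change in bond order. The two forming and breaking bonds have made 42% of their change in bond order on average. The blind forecast that the transition state would be central holds: the transition state is central. At the transition state, C9-Br1 is further along than S7-C9. Along the path C9-Br1 changes before S7-C9.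

Where does the electron density go? Bromine has a charge of -0.18 e on Br1 at the reactant end of the path and then a charge of -0.68 e on Br1 at the transition state. Sulfur has a charge of -0.03 e on S7 at the reactant end of the path and then a charge of 0.13 e on S7 at the transition state. Partner A has given up 0.21 e of charge at the transition state, and partner B has taken up 0.21 e of charge at the transition state.

Next I check the frontier orbitals. The gap from the HOMO of partner B to the LUMO of partner A at B3LYP-D3(BJ)/ma-def2-SVP (with p functions on hydrogen), 7.4 eV, is larger than the gap from the HOMO of partner A to the LUMO of partner B at B3LYP-D3(BJ)/ma-def2-SVP (with p functions on hydrogen), 4.9 eV.

Now the energy. I begin with the price of bending each partner into its transition-state shape. The electronic distortion energy of partner A at B3LYP-D3(BJ)/ma-def2-SVP (with p functions on hydrogen) in a conductor-like polarizable continuum model of acetonitrile, 0.2 kcal/mol, is smaller than that of partner B, 11.3 kcal/mol. I close that account in one line. The 0.2 kcal/mol of electronic energy to distort partner A, the 11.3 kcal/mol of electronic energy to distort partner B and the electronic interaction energy of -9.3 kcal/mol between them add up to the barrier of 2.2 kcal/mol in electronic energy above the separated molecules at B3LYP-D3(BJ)/ma-def2-SVP (with p functions on hydrogen) in a conductor-like polarizable continuum model of acetonitrile.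

I want the overall step before the climb. The two ends of the step differ by a -8.5 kcal/mol reaction energy in enthalpy between the separate, relaxed molecules of the two sides at ωB97X-D/def2-TZVP//B3LYP-D3(BJ)/ma-def2-SVP (with p functions on hydrogen) in a conductor-like polarizable continuum model of acetonitrile.

One number remains, the climb in enthalpy. The calculation arrives at a barrier in enthalpy above the separated molecules at ωB97X-D/def2-TZVP//B3LYP-D3(BJ)/ma-def2-SVP (with p functions on hydrogen) in a conductor-like polarizable continuum model of acetonitrile that comes to 11.2 kcal/mol. The blind forecast of 19.0 kcal/mol for the barrier in enthalpy above the separated molecules at ωB97X-D/def2-TZVP//B3LYP-D3(BJ)/ma-def2-SVP (with p functions on hydrogen) in a conductor-like polarizable continuum model of acetonitrile lies 7.8 kcal/mol over the calculated value.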